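The bonds that have to be made and changed are named by the labels of this reaction: `C[N:9]=[C:5]=O.O[C:3](O)=[O:6]>>C[N:9]1[C:5](=O)[O:6][C:3]1(O)O`. The steps of one class all share one pattern of changing bonds between the same elements; in this step a carbon-nitrogen bond forms, a carbon-oxygen bond forms, a carbon-nitrogen double bond becomes a single bond and a carbon-oxygen double bond becomes a single bond; the members are steps that start from two molecules, taken from a public data set and computed anew. Of a structure only the changing bonds, and which of them have an atom in common, decide on membership; 9 non-hydrogen atoms is the largest member's size.

One reactant is methyl isocyanate, a chain of three heavy atoms with a methyl group at its nitrogen end. In it N9 carries the methyl group and a double bond to C5, and C5 carries two double bonds, one to N9 and one to the terminal oxygen. The other reactant is carbonic acid, in which C3 has three oxygen neighbours: two hydroxyl groups and O6, the carbonyl oxygen, joined by a double bond. N9-C3 is a new bond, linking the nitrogen of the isocyanate to the carbon of the acid. C5-O6 is a new bond, linking the isocyanate carbon to the carbonyl oxygen of the acid. N9-C5 drops to a single bond, and C3-O6 drops to a single bond. New in the product `C[N:9]1[C:5](=O)[O:6][C:3]1(O)O` is a four-membered ring, in which N9 bears the methyl group, C5 bears a carbonyl oxygen outside the ring, and C3 bears both hydroxyl groups.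

Both barriers are electronic energies in the gas phase, counted from the separated molecules, on geometries from B3LYP-D3(BJ)/def2-SVP. 35.4 kcal/mol at B3LYP/def2-SVP, 31.5 kcal/mol at B3LYP-D3(BJ)/def2-SVP: this step's barrier moves by -3.9 kcal/mol between the two. Among the 88 steps of its class computed alike the median move is -4.7 kcal/mol; between -5.9 kcal/mol and -3.9 kcal/mol lie eight of ten: this step lies at the upper edge of that span. For a next step of this class computed alike, add the class's median to its barrier at B3LYP/def2-SVP and allow 1.2 kcal/mol either way for the barrier at B3LYP-D3(BJ)/def2-SVP: it held in eight of ten or more of these steps. Taken as it is, this step's barrier at B3LYP/def2-SVP misses the one at B3LYP-D3(BJ)/def2-SVP by 3.9 kcal/mol; with the median added the sum reads 30.7 kcal/mol and misses by 0.8 kcal/mol: within the allowance. This step belongs to the 88 steps counted.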